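Question: which bonds have to be made and broken in `CC[C:9](C(=O)OC)=[N+:2]=[N-:5].C1COC([C:4]#[CH:3])O1>>CC[C@:9]1(C(=O)OC)[N:2]=[N:5][C:4](C2OCCO2)=[CH:3]1`, and how high is the barrier of this step?

The step drawn here, read from left to right, is a 1,3-dipolar cycloaddition of a diazo compound to an alkyne.

Two bonds have to be made, C9-C3 and N5-C4. On the breaking side, C9-N2 drops to a single bond and the triple bond C3-C4 becomes a double bond.

One partner is a diazo compound. C9 is its diazo carbon and carries, besides N2, an ethyl group and a methyl ester group. N2 is the central nitrogen, with the formal positive charge, and N5 is the terminal nitrogen, with the formal negative charge. The other partner is a terminal alkyne. C3 is its end carbon and bears one hydrogen. C4 is the inner alkyne carbon and bears a dioxolane ring, attached through the ring carbon that stands between the two oxygen atoms. The pairing of the ends is as drawn: the diazo carbon C9 meets the end carbon C3, and the terminal nitrogen N5 meets C4.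

New in the product is a five-membered ring of C9, N2, N5, C4 and C3, in which N2 and N5 are joined by a double bond and carry no formal charges. C9 is now a ring carbon with four single bonds, to N2, C3, the ethyl group and the ester group, and it is a stereocentre. In the ring, C3 bears the hydrogen and C4 the dioxolane ring.

The geometries come from B3LYP-D3(BJ)/def2-SVP; the barriers, electronic energies in the gas phase, count from the complex of the two partners.

22.6 kcal/mol at M06-2X/def2-TZVP, 20.9 kcal/mol at ωB97M-V/def2-TZVP: this step's barrier moves by -1.7 kcal/mol between the two.

The median move among 54 steps of its class computed alike is -1.5 kcal/mol; eight of ten of those steps lie between -2.1 kcal/mol and -1.1 kcal/mol: this step lies inside that span.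

Add the class's median to a barrier at M06-2X/def2-TZVP: in eight of ten or more of these steps the sum lay within 0.6 kcal/mol of the barrier at ωB97M-V/def2-TZVP; on a next step of the class allow for as much.

The bare distance between this step's two barriers is 1.7 kcal/mol; the class's median added gives a sum of 21.1 kcal/mol, 0.2 kcal/mol away: within the allowance.

This step is itself among the 54 steps counted.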